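`CC(=O)N(C)c1cc[c:2](-[c:1]2[n:5][o:7][c:9](=O)[o:8]2)cn1`

The bonds at stake are C2-N5, C2-C1, N5-O7 and C9-O8 in the reaction `CC(=O)N(C)c1cc[c:2](-[c:1]2[n:5][o:7][c:9](=O)[o:8]2)cn1>>CC(=O)N(C)c1cc[c:2]([N:5]=[C:1]=[O:8])cn1.O=[C:9]=[O:7]`. As drawn, from left to right, this step is a loss of carbon dioxide from a dioxazolone to an isocyanate (the Lossen type). The reactant `CC(=O)N(C)c1cc[c:2](-[c:1]2[n:5][o:7][c:9](=O)[o:8]2)cn1` links a six-membered pyridine ring to a five-membered dioxazolone ring through a single carbon-carbon bond. The pyridine carbon next to the ring nitrogen carries an acetamide nitrogen, and that nitrogen also bears a methyl group. C2 is the pyridine carbon para to this substituted carbon, and one ring carbon with its hydrogen stands between C2 and the ring nitrogen. In the dioxazolone, C1 is bonded to C2, N5 and O8; the ring runs on from N5 to O7, from O7 to C9, and from C9 to O8. C9 also carries a carbonyl oxygen outside the ring. The product side has two molecules. One is the isocyanate `CC(=O)N(C)c1cc[c:2]([N:5]=[C:1]=[O:8])cn1`, with the chain C2, N5, C1, O8 and O8 at its end. The other is carbon dioxide `O=[C:9]=[O:7]`, built from C9, O7 and the carbonyl oxygen of the reactant. The new bond is C2-N5, as C2 passes from C1 to N5. C2-C1 breaks, N5-O7 breaks and C9-O8 breaks, three bonds in all. C1-O8 rises to a double bond, and O7-C9 rises to a double bond. The two ring oxygens end up in different molecules: O8 in the isocyanate, O7 in carbon dioxide. Both levels are run on one set of geometries, from B3LYP-D3(BJ)/def2-SVP; the energies are electronic, in the gas phase; a reaction energy is the difference between the separate, relaxed molecules of the two sides. At B3LYP-D3(BJ)/def2-SVP this step's reaction energy is -40.4 kcal/mol; at ωB97M-V/def2-TZVP it is -36.4 kcal/mol; the shift is +4.0 kcal/mol. For this class (256 counted steps), the shift has its median at +3.1 kcal/mol; +2.8 kcal/mol to +3.5 kcal/mol holds eight of ten; this step is among those counted and lies over that span. With a further step of this class in hand, the reaction energy at ωB97M-V/def2-TZVP is estimated as the one at B3LYP-D3(BJ)/def2-SVP plus 3.1 kcal/mol; 0.4 kcal/mol is the margin (how far that span reaches from its median); the margin tells how well the one level can stand in for the other in this class, not how accurate either is. Worked on this step, -40.4 kcal/mol plus 3.1 kcal/mol makes -37.3 kcal/mol, against -36.4 kcal/mol at ωB97M-V/def2-TZVP; the two values lie 0.9 kcal/mol apart, outside the margin.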